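Notes to self on one hydrogen shift, reading the drawing before anything else. The reactant is `CCC(N)=C=N`, with labels `C[CH2:1][C:7](N)=[C:6]=N`. C1 is a saturated carbon that carries a methyl group and the hydrogen H1. Next to it sits C7, which bears the amino group. C7 is drawn with a double bond to C6, and C6 is drawn with a further double bond to a terminal nitrogen, so C6 is the middle atom of a cumulated unit. The product is `[H]/N=[CH:6]/[C:7](N)=[CH:1]\C`. There the former H1 sits on C6, the nitrogen end is an imine, and C7 is drawn with a double bond to C1 and a single bond to C6.

So the bookkeeping is short. C1-H1 breaks and C6-H1 forms. C7-C6 drops to a single bond, and C7-C1 rises to a double bond. C1 and C6 are both bonded to C7, so the reacting atoms C1, C7, C6 and H1 make a ring of four atoms at the saddle point.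

What would one guess without numbers? The forecaster reasoned that a hydrogen bridging two carbons held by one shared neighbour would have to accept compressed angles. It therefore expected a barrier above what pericyclic steps through roomier rings would need. The forecaster thought the amino and methyl groups would give some help, and it expected that the geometric penalty would remain. The forecaster judged the conjugated product to be lower in energy than the cumulated reactant. From that it expected the breaking bond to be stretched less than the forming bond would remain long, and it expected both distances to sit close to one another in so tight a bridge. It also expected the breaking bond to have given up more of its order than the forming bond would have picked up.

Now the picture at the saddle point. For the geometry of the bridge, C1-H1 at the transition state, 1.47 Å, is longer than C6-H1, 1.43 Å. On the breaking bond: the blind forecast of 1.42 Å for C1-H1 at the transition state is 0.05 Å shorter than the calculated value and counts as a hit. On the forming bond: the forecast of 1.49 Å for C6-H1 is 0.06 Å longer than the calculated value and counts as a hit.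

Lengths say where H1 sits; how much bonding it has to each carbon is a separate question. A note on definitions: bond orders are Wiberg bond orders in the IAO basis and charges are IAO charges, at B3LYP-D3(BJ)/def2-SVP on the data set's geometries. The calculation gives a C1-H1 bond order of 0.43 at the transition state and a C6-H1 bond order of 0.46. In terms of progress, C1-H1 has made 55% of its change in bond order, and C6-H1 has made 49% of its change in bond order. On the two changing bonds: the blind forecast that C1-H1 would be further along than C6-H1 at the transition state has the numbers leaning in its favour: they put C1-H1 ahead, though not by enough on every measure for a firm call. For the carbon skeleton the calculation gives a C7-C6 bond order of 1.34 at the transition state and a C7-C1 bond order of 1.23. What does the migrating hydrogen carry? The calculation gives a charge of 0.09 e on H1, alongside a charge of -0.20 e on C1 and a charge of -0.03 e on C6. For the position of the saddle point between the two sides, on average the two forming and breaking bonds stand at 52% of their change in bond order, and the transition state is central.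

Only now the energies. Convention for these notes: unless something else is named, an energy here is an electronic energy at B3LYP-D3/TZVP in the gas phase, and a barrier is counted from the reactant as the data set optimised it on its own. The RGD1 data set reports no path followed from this saddle point at a DFT level; it assigned the saddle point to this reaction with a trained classifier; the energies, at B3LYP-D3/TZVP, are the set's own, and the bond orders and charges are ours, at B3LYP-D3(BJ)/def2-SVP on the set's geometries. The data set lists this step in the opposite direction: the side told here as the reactant is the one that it lists as the product, and the barrier told here is counted from the data set's own energies of the saddle point and of that side.

How high is the climb? The calculation gives a 57.0 kcal/mol barrier in electronic energy at B3LYP-D3/TZVP in the gas phase (above the reactant as the data set optimised it on its own). On the barrier: the blind forecast of 63.0 kcal/mol for the barrier in electronic energy at B3LYP-D3/TZVP in the gas phase (above the reactant as the data set optimised it on its own) lies 6.0 kcal/mol over the calculated value. How do the two sides compare? The calculation gives a reaction energy of -12.3 kcal/mol in electronic energy at B3LYP-D3/TZVP in the gas phase (between the molecules of the two sides, each as the data set optimised it on its own). For the way back the calculation gives a reverse barrier in electronic energy at B3LYP-D3/TZVP in the gas phase (above the product as the data set optimised it on its own) that comes to 69.4 kcal/mol.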